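Start with what is drawn. In `C=CC[N+:6](=[CH2:1])[O-:7]` the carbon C1 is a bare methylene end, doubly bonded to N6, which carries an allyl group and the negatively charged O7. In `CC(=O)N[CH:9]=[CH2:5]` the alkene runs from the unsubstituted methylene C5 to C9, which bears the nitrogen of the acetamide group. To reach `C=CC[N:6]1[CH2:1][CH2:5][C@H:9](NC(C)=O)[O:7]1`, C1-C5 forms and O7-C9 forms, so a five-membered ring closes. C1-N6 drops to a single bond, and C5-C9 drops to a single bond.

The forecaster reasoned that the acetamide nitrogen would feed electrons toward the terminal alkene carbon and so ease the addition compared with a plain alkene. It also expected a price for bringing two molecules together and bending both out of shape. For the reaction energy, the forecaster reasoned that trading two pi bonds for two sigma bonds should release a good deal of energy, while the weak nitrogen-oxygen bond kept in the ring should hold that release back.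

Before any energy, the convention: what follows is electronic energy at ωB97M-V/def2-TZVP on geometries from B3LYP-D3(BJ)/def2-SVP in the gas phase wherever nothing else is named, with each barrier counted from the separated molecules. For the endo saddle point the calculation gives an 11.9 kcal/mol barrier in electronic energy above the separated molecules at ωB97M-V/def2-TZVP//B3LYP-D3(BJ)/def2-SVP in the gas phase. The blind forecast of 13.0 kcal/mol for the barrier in electronic energy above the separated molecules at ωB97M-V/def2-TZVP//B3LYP-D3(BJ)/def2-SVP in the gas phase lies 1.1 kcal/mol over the calculated value and counts as a hit. On the product side: the blind forecast of -31.0 kcal/mol for the reaction energy in electronic energy between the separate, relaxed molecules of the two sides at ωB97M-V/def2-TZVP//B3LYP-D3(BJ)/def2-SVP in the gas phase lies 6.1 kcal/mol over the calculated value.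

That figure is one of several for the same saddle point. With zero-point energy included one gets a 14.1 kcal/mol barrier in electronic energy with zero-point energy above the separated molecules at ωB97M-V/def2-TZVP//B3LYP-D3(BJ)/def2-SVP in the gas phase. The enthalpy of activation is the gap in heat content between the saddle point and the starting materials, vibrational and thermal terms included. Here it comes out as a 13.2 kcal/mol barrier in enthalpy above the separated molecules at ωB97M-V/def2-TZVP//B3LYP-D3(BJ)/def2-SVP in the gas phase. The next kind of energy brings a 27.8 kcal/mol barrier in free energy (harmonic, 1 atm) above the separated molecules at ωB97M-V/def2-TZVP//B3LYP-D3(BJ)/def2-SVP in the gas phase. Treating the low modes after Grimme leaves a 28.1 kcal/mol barrier in free energy (low modes after Grimme, 1 atm) above the separated molecules at ωB97M-V/def2-TZVP//B3LYP-D3(BJ)/def2-SVP in the gas phase, and the change of standard state leads to a 26.2 kcal/mol barrier in free energy (low modes after Grimme, 1 M) above the separated molecules at ωB97M-V/def2-TZVP//B3LYP-D3(BJ)/def2-SVP in the gas phase.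

The other question is where the count starts. The two partners form a complex ahead of the saddle point, and from there the climb is a 19.8 kcal/mol barrier in electronic energy above the complex of the two partners at ωB97M-V/def2-TZVP//B3LYP-D3(BJ)/def2-SVP in the gas phase.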